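`F[C:6](=[CH2:5])[CH:1]=[O:3].CCO[CH:7]=[CH2:4]`

A fluorine atom sits on C6 of `F[C:6](=[CH2:5])[CH:1]=[O:3]`, and C6 stands between the methylene end C5 and the aldehyde carbon C1, which bears one hydrogen and the doubly bonded oxygen O3. An ethoxy group sits on C7 of `CCO[CH:7]=[CH2:4]`, and C7 bears one hydrogen and is doubly bonded to the methylene end C4. The reaction as drawn is `F[C:6](=[CH2:5])[CH:1]=[O:3].CCO[CH:7]=[CH2:4]>>CCO[C@@H:7]1[CH2:5][C:6](F)=[CH:1][O:3][CH2:4]1`. The step drawn here, read from left to right, is a hetero-Diels-Alder reaction of a heterodiene with an alkene.

The heterodiene is the chain of four atoms O3, C1, C6 and C5, in which the carbon-oxygen double bond C1-O3 and the carbon-carbon double bond C5-C6 are joined through the single bond C6-C1. The alkene is C7-C4 of the ethoxy-bearing molecule. The two ends of the chain, C5 and O3, are the atoms that bond to the alkene. The carbon end C5 bonds to C7, the carbon with the ethoxy group, and the oxygen end O3 bonds to the methylene carbon C4. Two bonds form: C5-C7 and O3-C4. C1-O3 drops to a single bond, C5-C6 drops to a single bond, and C7-C4 drops to a single bond, while C6-C1 rises to a double bond. At the saddle point the reacting atoms form a ring of six atoms, and the shape is exo.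

The product `CCO[C@H:7]1[CH2:4][O:3][CH:1]=[C:6](F)[CH2:5]1` contains a new six-membered ring of one oxygen and five carbons. In it C6 bears the fluorine and C1 one hydrogen, O3 is an ether oxygen, C4 and C5 are methylene carbons, and C7 bears the ethoxy group and one hydrogen as a new stereocentre, drawn in one configuration. On geometries from B3LYP-D3(BJ)/def2-SVP throughout: electronic energies in the gas phase, with barriers from the separated molecules. From M06-2X/def2-TZVP to ωB97M-V/def2-TZVP this step's barrier goes from 33.4 kcal/mol to 34.8 kcal/mol: by +1.4 kcal/mol. Among the 153 steps of its class computed alike the median move is +0.4 kcal/mol; between 0.0 kcal/mol and +0.8 kcal/mol lie eight of ten: this step lies over the upper end of that span. A small median move, +0.4 kcal/mol: on a next step of this class computed alike allow for 0.4 kcal/mol around the barrier at M06-2X/def2-TZVP with the median added: so near the sum came to the barrier at ωB97M-V/def2-TZVP in eight of ten or more of these steps. On this step itself 33.4 kcal/mol with the median added gives 33.8 kcal/mol, 1.0 kcal/mol from the 34.8 kcal/mol at ωB97M-V/def2-TZVP: outside that allowance.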